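The reactant `C/[C:6](=[N:3]\O)[C@H]1[CH2:2]O1` is an epoxide that carries an oxime side chain. C2 is the methylene carbon of the three-membered ring, bonded to the ring oxygen, to the other ring carbon and to H2. That other ring carbon bears C6. C6 in turn holds a methyl group and is doubly bonded to N3, and N3 carries a hydroxyl group.

What must happen to reach `C[C-:6]([NH:3]O)[C@H]1[CH:2]=[O+]1`? C2-H2 breaks and N3-H2 forms. As drawn, C6-N3 drops to a single bond. C6 ends with a negative formal charge, and the ring oxygen ends with a positive one, doubly bonded to C2. The reacting atoms H2, C2, the substituted ring carbon, C6 and N3 close a ring of five atoms at the transition state.

What would one expect from the structures alone? The forecaster reasoned that the product would lie high in energy, with charges that the neighbouring groups should do nothing to steady. It reasoned that the transition state of such a hydrogen shift should therefore be late. The forecaster argued that the bond to carbon would have to stretch before the nitrogen could take hold of the hydrogen, so that C2-H2 should change before N3-H2. The forecaster judged the bond from carbon to hydrogen to be strong and the oxime nitrogen to be a weak base, so the barrier was expected to lie above that of common tautomerizations. It thought that the hydrogen would move in one continuous motion, with a single stage expected.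

Two conventions come before the walk along the path. For the energies, energies are given in electronic energy at B3LYP-D3(BJ)/def2-SVP in the gas phase, unless something else is named, and a barrier is counted from the minimum at the reactant end of the path. For the bonds, bond orders are Wiberg bond orders in the IAO basis.

Where does H2 stand on the reactant side of the summit? The calculation gives this answer for the two bonds that hold it: at 27% of the stretch of the path in which the bonds change the electronic energy at B3LYP-D3(BJ)/def2-SVP in the gas phase is 105.0 kcal/mol above the minimum at the reactant end of the path, with N3-H2 at 1.52 Å (bond order 0.30), C2-H2 at 1.39 Å (0.60).

How high is the summit itself? The calculation gives a barrier of 108.1 kcal/mol in electronic energy above the minimum at the reactant end of the path at B3LYP-D3(BJ)/def2-SVP in the gas phase. On the same geometry it gives a barrier of 112.1 kcal/mol in electronic energy above the minimum at the reactant end of the path at ωB97M-V/def2-TZVP//B3LYP-D3(BJ)/def2-SVP in the gas phase. On the height, the blind forecast of 62.0 kcal/mol for the barrier in electronic energy above the minimum at the reactant end of the path at B3LYP-D3(BJ)/def2-SVP in the gas phase came out 46.1 kcal/mol too low.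

Where on the path does the summit lie? The calculation finds that the transition state comes at 34% of the stretch of the path in which the bonds change. On its position, the blind forecast that the transition state would be late does not hold: judged by how far the bond changes have come, the transition state is central.

Which of the two bonds to H2 goes ahead? According to the calculation, at the transition state, C2-H2 and N3-H2 are about equally far along. On the sequence, the blind forecast that C2-H2 would change before N3-H2 along the path does not hold: along the path C2-H2 and N3-H2 change together.

What is left to look at beyond the summit is the hydrogen on its new partner and the distance to the carbon it came from. Toward the product end, the calculation finds that at 77% of the stretch of the path in which the bonds change the electronic energy at B3LYP-D3(BJ)/def2-SVP in the gas phase is 91.4 kcal/mol above the minimum at the reactant end of the path, with N3-H2 at 1.04 Å (bond order 0.82), C2-H2 at 2.08 Å (0.07).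

Is there a pause anywhere between the two ends? On the shape of the path, the blind forecast that the path would run in one stage holds: the path has a single stage.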